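The forecaster thought of a hydrogen loss from one carbon as soon as it saw `OCC1(CO)[O:7][CH2:8]1>>[H][H].OCC1(CO)[O+:7]=[C-:8]1`. I follow that reading on the drawing. The reactant `OCC1(CO)[CH2:8][O:7]1` is a three-membered ring holding O7, C8 and a carbon with two hydroxymethyl arms. C8 carries H8a and H8b. Both go. C8-H8a breaks. C8-H8b breaks. H8a-H8b forms. What remains is `OCC1(CO)[C-:8]=[O+:7]1`, drawn with a formal negative charge on C8 and a formal positive charge on O7. The reacting atoms C8, H8a and H8b make a ring of three at the saddle point.

Now the forecaster's reasoning, before I look at any number. The forecaster reasoned that two bonds from carbon to hydrogen are given up for one new bond between the hydrogens, so the climb should be very costly. It thought that a lone pair on the ring oxygen would ease the cost, but it thought that this help would be paid for inside so small a ring. The forecaster concluded that the barrier would still be enormous. On geometry, the forecaster pictured an unsymmetrical departure. One hydrogen would swing toward the other. It expected C8-H8a to be stretched beyond bonding and expected C8-H8b to be stretched only in part. The forecaster held that such a costly reaction should have a late transition state, and that the stretched distances should point the same way.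

I commit to the geometry question. How long are the three bonds at the saddle point? The calculation starts from a C8-H8a distance of 1.09 Å at the reactant end of the path and a C8-H8b distance of 1.09 Å. At the top it gives lengths of 0.95 Å for H8a-H8b and 1.63 Å for C8-H8a and 1.22 Å for C8-H8b at the transition state. The two hydrogens are treated differently: C8-H8b at the transition state, 1.22 Å, is shorter than C8-H8a, 1.63 Å. The stationary point has a single imaginary frequency of 971i cm-1. Which stretch carries that mode? In the calculation, of the stretching of the three forming and breaking bonds in the imaginary mode, C8-H8a makes up 53%.

Next question: how far have the bonds changed? A convention is needed here: by bond order is meant the Wiberg bond order in the IAO basis, by charge the IAO charge, at B3LYP-D3(BJ)/def2-SVP. With that settled, the calculation finds that C8-H8a stands at 43% of its change in bond order at the transition state, and that C8-H8b stands at 36% of its change in bond order. For the new bond, H8a-H8b stands at 32% of its change in bond order. As an average, the three forming and breaking bonds have made 37% of their change in bond order on average. As for the course of events, along the path the bonds change in one stage.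

Now the height. The convention for energies: barriers are counted from the minimum at the reactant end of the path; unless something else is named they are given in electronic energy, in the gas phase, at ωB97M-V/def2-TZVP//B3LYP-D3(BJ)/def2-SVP. The calculation gives a barrier of 96.5 kcal/mol in electronic energy above the minimum at the reactant end of the path at ωB97M-V/def2-TZVP//B3LYP-D3(BJ)/def2-SVP in the gas phase. The other end of the path I note as well, where the calculation gives a reaction energy of 75.3 kcal/mol in electronic energy between the minima at the two ends of the path at ωB97M-V/def2-TZVP//B3LYP-D3(BJ)/def2-SVP in the gas phase.

I go through the guesses one at a time. On the height: the blind forecast of 90.0 kcal/mol for the barrier in electronic energy above the minimum at the reactant end of the path at ωB97M-V/def2-TZVP//B3LYP-D3(BJ)/def2-SVP in the gas phase came out 6.5 kcal/mol too low. On the bond to the departing hydrogen: the blind forecast of 1.70 Å for C8-H8a at the transition state came out 0.07 Å too long, which counts as a hit. On the bond to its partner: the forecast of 1.35 Å for C8-H8b came out 0.13 Å too long, which counts as a hit. On the place of the saddle point along the path: the blind forecast that the transition state would be late does not hold: this is an early transition state.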